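You asked what this nickel alkyl does next, so let us begin with the groups beside the metal and read the whole step from there.

`[Ni:6](<-[P:5](C(C)(C)C)(C(C)(C)C)C(C)(C)C)([Cl:3])[CH2:4][CH2:1]c1c(Cl)cc(cc1)NC(Nc1c(cc(cc1)Cl)Cl)=O>>[NiH:6]<-1([Cl:3])(<-[P:5](C(C)(C)C)(C(C)(C)C)C(C)(C)C)<-[CH:1](c2ccc(cc2Cl)NC(Nc2c(cc(cc2)Cl)Cl)=O)=[CH2:4]1`

In the starting complex Ni6 bears tri-tert-butylphosphine and chloride. The remaining group on Ni6 is the carbon chain, bonded through C4. C4 is a methylene carbon bonded to C1, and C1 carries H1 and a benzene ring. That ring bears a chlorine atom and a urea nitrogen, and the urea leads on to a dichlorophenyl ring. Both rings and the urea keep all their bonds in the end form, and the tert-butyl groups stay on P5 there too.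

Behind both energies and geometries stands a neural network potential named OrbMol v2. Now, which atoms take part in the change? As drawn, the step is a beta-hydride elimination at nickel. Follow the labels in the drawing and you find the atoms involved: as drawn, Ni6-H1 forms, and C1-H1 breaks; C1 joins Ni6 as part of the bound alkene.

The drawing leaves some questions open, and it helps to ask them before reading any lengths. Does H1 already touch the metal in the first form? At the start H1 and C1 are held by Ni6 in an agostic contact that is not drawn. Which groups stand opposite each other on Ni6? On Ni6, C4 lies opposite P5 at the start and the former H1 opposite Cl3 at the end, and no rearranged form was computed. What spin does the complex carry? The complex was taken as a singlet throughout.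

Now take the shape, point by point, starting with the hydrogen. At the outset C1-H1 stands at 1.23 Å. The saddle-point length of C1-H1 is left out, as the method fixes it less well. How far along is H1 on its way to the metal? Ni6-H1 passes from 1.59 Å through 1.43 Å at the top to 1.42 Å. What about the carbon that joins the metal? Ni6-C1 is 2.10 Å at the outset. And how does the carbon frame of the alkene take form? C4-C1 measures 1.39 Å at the top, against 1.47 Å at the outset and 1.36 Å at the finish. At the outset Ni6-C4 is 1.89 Å, at the top 2.01 Å.

Then look at the ligands that stay on Ni6 from beginning to end. Ni6-P5 is 2.32 Å at the outset, 2.24 Å at the top and 2.18 Å at the finish. Ni6-Cl3 passes from 2.18 Å at the outset to 2.23 Å at the top and to 2.25 Å at the finish.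

Now we come to the energies. OrbMol v2 was fitted to ωB97M-V/def2-TZVPD; a small network taught at this level on like steps corrected the electronic energies. What, then, does the step cost? The measure is gas-phase electronic energy, from the starting form. The step asks for a climb of 2.2 kcal/mol to the saddle point. A single starting conformer lies behind the barrier. Where does the end form sit? The end lies at 0.2 kcal/mol against the start, which counts as level.

Two cautions belong beside those figures when you quote them. One barrier of the step, forward or back, lies near the method's error. Electronic energies include no zero-point energy, while a hydrogen moves in this step.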